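`FC(F)[C@H:4]([O:7][CH:2]=[CH2:6])[CH:9]=[CH2:3]>>FC(F)/[CH:4]=[CH:9]/[CH2:3][CH2:6][CH:2]=[O:7]`

`c1cc([C@@H:4]([O:7][CH:2]=[CH2:6])[CH:9]=[CH2:3])ccn1>>c1cc(/[CH:4]=[CH:9]/[CH2:3][CH2:6][CH:2]=[O:7])ccn1`

Taken from left to right as drawn, the one reaction is a Claisen-type [3,3]-sigmatropic rearrangement of an allyl vinyl or allyl aryl ether, sulfide or amine and so is the other.

The difluoromethyl member and the 4-pyridyl member share one six-atom chain, running C6, C2, O7, C4, C9, C3, and the labels mean the same atoms in both. On the left-hand side of each stands an ether: O7 links the vinyl group C2 and C6 to C4, and C4 also bears the vinyl group C9 and C3. On the right-hand side of each stands an open-chain aldehyde, with C2 as the carbonyl carbon and O7 as its oxygen, while C6 and C3 are two methylene carbons leading to the alkene C9 and C4. The right-hand side has the bond C6-C3, which the left-hand side lacks, and the bond O7-C4 is gone. C2-O7 rises to a double bond, and so does C4-C9; C6-C2 and C9-C3 each drop to a single bond. The one group that is changed stands on C4: a difluoromethyl group, bonded through its carbon, in the difluoromethyl member, and a pyridine ring, bonded through the ring carbon opposite its nitrogen, in the 4-pyridyl member. On the left-hand side this group sits on the carbon bonded to O7. On the right-hand side it sits on that same carbon, an end of the double bond to C9, and C9 stands between it and C3.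

Lower means further towards the negative; at 1.0 kcal/mol or less apart, two reaction energies are too close to call; the four numbers rest on the structures optimised at B3LYP-D3(BJ)/def2-SVP, on which the harmonic frequencies are computed at the same level; only the kind of energy changes; level and medium stay B3LYP-D3(BJ)/def2-SVP and the gas phase; one definition serves both members: right-hand side less left-hand side, taken between the reactant and the product, each at its lowest located minimum; free energy is meant at 298.15 K, with each molecule as an ideal gas at 1 atm.

The reaction energies in electronic energy are -19.1 kcal/mol (the difluoromethyl member) and -21.1 kcal/mol (the 4-pyridyl member): the 4-pyridyl member is lower in reaction energy by 2.0 kcal/mol.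

In free energy the reaction energy of the difluoromethyl member is -19.5 kcal/mol and that of the 4-pyridyl member -22.3 kcal/mol, so that the 4-pyridyl member lies 2.8 kcal/mol lower.

Subtracting the difluoromethyl member's reaction energy from the 4-pyridyl member's gives the energy of a formal exchange: the 4-pyridyl member's reaction forwards, the difluoromethyl member's backwards.

As the kind of energy changes, the difluoromethyl member's reaction energy shifts by -0.4 kcal/mol, the 4-pyridyl member's by -1.2 kcal/mol; the difference was -2.0 kcal/mol and becomes -2.8 kcal/mol: a change of 0.8 kcal/mol.

In this class, where 1,477 pairs of 1,515 reactions are counted, one reaction energy shifts by 0.7 kcal/mol and a pair's difference by 0.6 kcal/mol (median sizes); in eight pairs out of ten the difference changes by 1.2 kcal/mol at most; for the 1,083 pairs that can be ranked in electronic energy, the ranking in free energy is the same in 939, reversed in none and too close to call in 144; this pair was itself counted.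

For one more pair from the class, take the difference in free energy to be its value in electronic energy: within 1.2 kcal/mol of that value eight times out of ten; of the 1,083 ranked pairs the ranking survives in 939; single reaction energies are shifted more, but less than twice as much: 0.7 kcal/mol against 0.6 kcal/mol in the median; what is measured is the change of the kind of energy, not the error of the harmonic treatment.

For this pair the rule is off by 0.8 kcal/mol, a miss within the 1.2 kcal/mol that covers eight pairs in ten; in electronic energy as in free energy, the lower reaction energy belongs to the 4-pyridyl member.

How often such an estimate holds was counted on some computed cases of the class; for further cases it may hold less often.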